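How far along its path does the saddle point of this step lie, and where does that place the step among others of its class?

The answer starts from the groups on and next to the reacting atoms, as drawn in `O=[N+]([O-])c1cccc(C[CH:5]=[O+:4][BH3-:7])c1>>O=[N+]([O-])c1cccc(C[CH2:5][O:4][BH2:7])c1`. C5 carries one hydrogen and a methylene group, and that methylene group links it to a benzene ring. The ring bears a nitro group, meta to the side chain. O4 stands between C5 and B7 and has a formal positive charge. B7 has a formal negative charge and carries three hydrogens, one of them H7. Every group on B7 other than O4 is a hydrogen, and no carbon is bonded to B7 on either side of the reaction.

The step drawn here, read from left to right, is a hydride shift from boron to carbon in the Lewis adduct of a borane and a carbonyl compound.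

In the reactant, C5 is the carbon of an aldehyde group and O4 is its oxygen, and O4 is bound to the boron of a borane unit. The product is an alkoxyborane, in which O4 is bonded to C5 and to B7, and B7 keeps two hydrogens. One bond forms, H7-C5, and one bond breaks, B7-H7, so H7 goes from boron to carbon within a single molecule. C5-O4 drops to a single bond. B7-O4 is drawn as a single bond on both sides, and the formal charges on O4 and B7 are gone in the product. C5 now carries two hydrogens, which makes it a second methylene group, and the side chain reads ring, methylene, methylene, O4, B7. Reactant and product contain the same atoms, so the two are isomers. The benzene ring, the nitro group with its own formal charges and the methylene group next to C5 are drawn alike on both sides.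

Counted from the minimum at the reactant end of the path, the energies are electronic, at B3LYP-D3(BJ)/def2-SVP in the gas phase; how far a bond has come is measured by the share made of its change in Wiberg bond order from end to end of the path. The barrier comes to 14.6 kcal/mol, the reaction energy to -40.9 kcal/mol. At the saddle point H7-C5 measures 2.12 Å (bond order 0.05) and B7-H7 measures 1.24 Å (bond order 0.89). On the mean the two forming and breaking bonds have come 5% of their way at the saddle point; the 85 steps of its class computed alike show a median of 10%, eight of ten between 4% and 14%: this step lies at the lower edge of that span, within a point of its end. Up to a reaction energy of -37.5 kcal/mol, their median, these steps make up the more downhill half, with saddle points at a median of 12%; the other half at 10%: 2 points apart, the more downhill half the further along, but step by step the tie is weak (a correlation of -0.16 between reaction energy and progress; short of -0.50): in this class the two halves do not part clearly; this step is of the more downhill half. Its class beside two others computed alike, in the order of their median reaction energies; each gives that median and the median of how far the bonds have come at the saddle points: this step's own class, 85 steps: -37.5 kcal/mol, 10%; 75 steps of the kind a transfer of two hydrogens from formic acid to an imine, drawn as one step: -19.4 kcal/mol, 50%; 294 steps of the kind a loss of carbon monoxide from a furan-2,3-dione to an alpha-oxoketene: +19.0 kcal/mol, 68%. In this step's class the bonds have come within 6 points of the class's median in eight of ten or more of the steps: so much to allow for on a next step of the class.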